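Let us put the first structure on the board: `CC(C=O)C(C)(O)O`, and beside it the version with labels on the atoms that take part, `C[C:4](O)([OH:5])[CH:2](C)[CH:8]=[O:1]`. We read it from the middle outwards. C4 carries a methyl group, two hydroxyl groups and C2. One of those hydroxyl groups is O5 with H5 on it. C2 carries a methyl group, one hydrogen of its own and the aldehyde carbon C8, which is double-bonded to O1. If we count round the skeleton, O1, C8, C2, C4, O5, H5, we have six atoms in a row. H5 and O1 are the two neighbours in that loop that are not bonded in the drawing.

What does the opening step do with this loop? As computed, in step 1 O1-H5 forms and O5-H5 and C4-C2 break. The bonds in between change their drawn order. C4-O5 rises to a double bond, C8-C2 rises to a double bond, and C8-O1 drops to a single bond. C4-C2 breaks, and that gives two molecules. One is `CC(=O)O`, labelled `C[C:4](O)=[O:5]`, a carboxylic acid in which C4 is the acid carbon and O5 its carbonyl oxygen. Its partner is `C/C=C/O`, labelled `C/[CH:2]=[CH:8]/[OH:1]`, an enol in which C2 and C8 share the double bond and O1 bears the former H5. The slashes in the drawing put the methyl group on C2 and the hydroxyl group on C8 on opposite sides of that double bond. Nothing is added: the atoms of the one molecule are shared out between the two.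

At the saddle point the reacting atoms form a ring of six atoms. Where does H5 stand between its two oxygens in that picture, and how long is the carbon-carbon bond that breaks? The optimised structure has O1-H5 at 1.26 Å and O5-H5 at 1.16 Å and C4-C2 at 2.17 Å at the saddle point of step 1. Beside the lengths we want bond orders. A word on terms: the bond orders are of Wiberg's kind, in the IAO basis and the charges are IAO charges, at B3LYP-D3(BJ)/def2-SVP on the data set's geometries. On the two sides of H5 we find a bond order of 0.48 for O5-H5 at the saddle point of step 1 and a bond order of 0.38 for O1-H5. The carbon-carbon bond that breaks shows a bond order of 0.37 for C4-C2. The three remaining edges of the ring show a bond order of 1.33 for C4-O5, a bond order of 1.39 for C8-C2 and a bond order of 1.43 for C8-O1.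

How high does this ring of six lie? What is given here are electronic energies, without zero-point or thermal corrections, at B3LYP-D3/TZVP in the gas phase, and a barrier counts from the side before its step, each molecule optimised on its own. Bond orders and charges are ours, at B3LYP-D3(BJ)/def2-SVP on the RGD1 data set's geometries; the energies, at B3LYP-D3/TZVP, are the set's own; it tied each saddle point to its reaction by a trained classifier and reports no path followed from any of them at a DFT level. The calculation finds a barrier of 28.7 kcal/mol for step 1. Setting the two sides against each other, we have a reaction energy of 11.0 kcal/mol for step 1.

Now we turn to the second step, and here the labels have to carry over a joint. Which of several like atoms carries a label into the next step is our convention, no finding; otherwise an atom keeps its label throughout.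

We write the acid `C[C:4](=[O:5])O` and the enol `C/[CH:2]=[CH:8]/[OH:1]` next to each other as the reactant side. The acid brings the double bond between C4 and O5, the enol the double bond between C2 and C8. That makes four atoms, two from each molecule. What is made of them? In step 2 C4-C8 and O5-C2 form. C8-C2 drops to a single bond, and C4-O5 drops to a single bond. The result is one molecule, `C[C@H]1O[C@](C)(O)[C@@H]1O`, labelled `C[C@:4]1(O)[O:5][C@H:2](C)[C@H:8]1[OH:1]`. It has a four-membered ring of one oxygen and three carbons. Read round by labels, the ring is C4, O5, C2, C8. Outside the ring, C4 holds a methyl and a hydroxyl group, C2 a methyl group, and C8 a hydroxyl group with O1 as its oxygen. The drawing fixes the configuration at all three ring carbons.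

At the saddle point the reacting atoms form a ring of four atoms. Which of the two new bonds has come further in that picture? The computed geometry has C4-C8 at 1.91 Å and O5-C2 at 2.08 Å at the saddle point of step 2. The bond orders beside these lengths are a bond order of 0.47 for C4-C8 and a bond order of 0.24 for O5-C2. The other two edges of the ring show a bond order of 1.21 for C8-C2 and a bond order of 1.20 for C4-O5. For the height of this saddle point we get a barrier of 53.2 kcal/mol for step 2. Between the two sides there is a reaction energy of 4.3 kcal/mol for step 2. Read in the other direction, we have a reverse barrier of 48.9 kcal/mol for step 2.

From the first structure to the last, by the labels: O1-H5, C4-C8 and O5-C2 are there at the end and were not at the start; O5-H5 and C4-C2 were there at the start and are not at the end.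

With all three sides on the board, what does the profile look like as a whole? No number here says that a molecule would take this road. Each step stands in the data set as an entry of its own, and we have laid them end to end: one entry's product side is the next entry's reactant side, and its energies in the two entries agree within 0.05 kcal/mol. We put the two measures side by side: the largest barrier is step 2's, 53.2 kcal/mol; the largest rise, 64.2 kcal/mol, runs from the starting molecule to step 2's saddle point; both end at that saddle point: judged by electronic energy, no step of this chain is called the slowest. For the top of the profile, the highest point of this chain is the saddle point of step 2, 64.2 kcal/mol above the starting molecule. As for the span, the largest rise of this chain, 64.2 kcal/mol, runs from the starting molecule to the saddle point of step 2. As for the oxygen-containing ring on the right of the board, this chain ends 15.3 kcal/mol above the starting molecule. Standing at the acid and the enol, we look in both directions: from the products of step 1 it is 17.7 kcal/mol back over step 1's saddle point and 53.2 kcal/mol on over step 2's: the way back is the lower one. And the bookkeeping for the four-atom ring, spelled out: step 2's barrier, 53.2 kcal/mol, is counted from the products of step 1, which lie 11.0 kcal/mol above the starting molecule: so the saddle point of step 2 lies 64.2 kcal/mol above the starting molecule.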